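Let me look at the drawings. The diene `Cl[C:6]1=[CH:5]C[CH:2]=[CH:8]1` is a five-membered ring with a chlorine on C6. C5 is the terminus next to that chlorine-bearing carbon. C2 is the other terminus. It is joined to C8, and C8 is joined to C6. A methylene group bridges C5 and C2. The dienophile `[CH2:9]=[C:3](F)C=O` carries a fluorine and an aldehyde group, both on C3. C9 is its bare methylene end.

I count two forming bonds on every path. The reacting atoms form a ring of six atoms each time. C6-C8 rises to a double bond. C5-C6, C8-C2 and C3-C9 drop to single bonds.

The fork lies in the pairing. The meta paths form C5-C3 and C2-C9: `Cl[C:6]1=[CH:5]C[CH:2]=[CH:8]1.O=C[C:3](F)=[CH2:9]>>O=C[C@@:3]1(F)[C@H:5]2C[C@H:2]([CH:8]=[C:6]2Cl)[CH2:9]1`. The para paths form C5-C9 and C2-C3: `Cl[C:6]1=[CH:5]C[CH:2]=[CH:8]1.O=C[C:3](F)=[CH2:9]>>O=C[C@@:3]1(F)[C@H:2]2C[C@H:5]([C:6](Cl)=[CH:8]2)[CH2:9]1`. Each pairing comes in two shapes, exo and endo, all four with the aldehyde carbonyl s-cis to the C3-C9 double bond. That gives me four paths: exo meta, endo meta, exo para, endo para.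

What would one expect from the structures? The forecaster reasoned that the chlorine would push electron density onto C5. It argued that C5 should reach for C9 because C9 would have the largest empty-orbital coefficient. It reasoned that the para pairing would also keep C3 far from the chlorine. The forecaster expected that both para paths would lie below both meta paths. The forecaster thought that endo would beat exo in each pairing through overlap between the carbonyl and the developing ring double bond. The forecaster expected that the barriers would rise from endo para through exo para and endo meta to exo meta.

Barriers are counted from the separated molecules; unless something else is named they are given in electronic energy, in the gas phase, at ωB97M-V/def2-TZVP//B3LYP-D3(BJ)/def2-SVP. The blind forecast that the barriers would rise in the order the endo para path, the exo para path, the endo meta path and the exo meta path does not hold: in rising order of the barrier in electronic energy above the separated molecules at ωB97M-V/def2-TZVP//B3LYP-D3(BJ)/def2-SVP in the gas phase: the exo para path, 11.4 kcal/mol; the exo meta path, 12.6 kcal/mol, and the endo para path, 12.7 kcal/mol, about the same; the endo meta path, 14.1 kcal/mol.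

I take the pairs one at a time. The two exo paths differ in the pairing. The barrier in electronic energy above the separated molecules at ωB97M-V/def2-TZVP//B3LYP-D3(BJ)/def2-SVP in the gas phase of the exo meta path lies 1.2 kcal/mol above that of the exo para path. The exo para path is favoured over the exo meta path, of the paths computed. The two para paths differ in shape. The barrier in electronic energy above the separated molecules at ωB97M-V/def2-TZVP//B3LYP-D3(BJ)/def2-SVP in the gas phase of the exo para path lies 1.3 kcal/mol below that of the endo para path.

Each path ends at its own product. Exo meta has a reaction energy of -32.5 kcal/mol in electronic energy between the separate, relaxed molecules of the two sides at ωB97M-V/def2-TZVP//B3LYP-D3(BJ)/def2-SVP in the gas phase on the exo meta path. Exo para has a reaction energy of -33.2 kcal/mol in electronic energy between the separate, relaxed molecules of the two sides at ωB97M-V/def2-TZVP//B3LYP-D3(BJ)/def2-SVP in the gas phase on the exo para path.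

Now I go to the transition states themselves. Charges are IAO charges and bond orders are Wiberg bond orders in the IAO basis, at B3LYP-D3(BJ)/def2-SVP. The transition state is early in all four paths.

I start with exo meta. The two forming bonds have made 36% of their change in bond order on average at the transition state of the exo meta path, and at the transition state of the exo meta path, C5-C3 is less advanced than C2-C9. Then endo meta. The two forming bonds have made 36% of their change in bond order on average at the transition state of the endo meta path, and at the transition state of the endo meta path, C5-C3 is less advanced than C2-C9. Then exo para. The two forming bonds have made 34% of their change in bond order on average at the transition state of the exo para path, and at the transition state of the exo para path, C2-C3 is less advanced than C5-C9. Then endo para. The two forming bonds have made 34% of their change in bond order on average at the transition state of the endo para path, and at the transition state of the endo para path, C5-C9 is further along than C2-C3.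

How evenly do the two new bonds grow on each path? In rising order of the synchronicity at the transition state: the endo para path, 0.55, and the exo para path, 0.55, about the same; the endo meta path, 0.62, and the exo meta path, 0.63, about the same.

I turn to the charges on C5. In rising order of the charge on C5 at the transition state: the endo meta path, -0.14 e, and the exo meta path, -0.14 e, about the same; the endo para path, -0.11 e, and the exo para path, -0.11 e, about the same.

Does the charge on C5 at the transition state go along with the barrier?

Among the four paths, in every pair that differs in both, the lower barrier in electronic energy above the separated molecules at ωB97M-V/def2-TZVP//B3LYP-D3(BJ)/def2-SVP in the gas phase goes with the less negative charge on C5 at the transition state; in two further pairs the barrier differs though that charge does not.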